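`FC(F)(F)[C:5]#[N+:2][O-:1].C1CC1[C:6]#[CH:3]`

What moves along with the barrier when the group on C6 is the one thing that changes?

I write one member out in full, the cyclopropyl one: `FC(F)(F)[C:5]#[N+:2][O-:1].C1CC1[C:6]#[CH:3]>>FC(F)(F)[c:5]1[n:2][o:1][cH:3][c:6]1C1CC1`. I read it from the left. The first partner, `[O-:1][N+:2]#[C:5]C(F)(F)F`, is a chain of three atoms: C5, N2 and O1. C5 carries the trifluoromethyl group. N2 bears a formal plus charge and O1 a formal minus charge. The second partner has a triple bond between C6 and C3. C3 carries a hydrogen. C6 carries the group that varies.

Now the bonds. Two bonds form: C5-C6 and O1-C3. That closes a ring of five atoms, in the order O1, N2, C5, C6, C3. C5-N2 and C6-C3 are drawn triple on the left and stand inside the ring on the right. I check the drawn product, `FC(F)(F)[c:5]1[n:2][o:1][cH:3][c:6]1C1CC1`. O1 is bonded to N2 and C3. The trifluoromethyl group sits on C5, the varied group on C6, the hydrogen on C3. The two groups stand on neighbouring ring atoms. I keep that picture for the whole series. Every member joins the same atoms in the same way, and every member passes through a transition state in which the reacting atoms form a ring of five.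

So what differs? Just the second partner. The four are `[CH:3]#[C:6]C1CC1`, `[CH:3]#[C:6]COC`, `[CH:3]#[C:6]OCC` and `[CH:3]#[C:6]B(OC)OC`. The groups on C6 are cyclopropyl, methoxymethyl, ethoxy and dimethoxyboryl. The change sits directly on one carbon of the triple bond. The varied group stands on one end of C5-C6 and one atom away from O1-C3.

I sort the members by the atom bound to C6. Carbon comes in two of them: a ring carbon in the cyclopropyl member, a methylene carbon in the methoxymethyl member. Oxygen is bound to C6 in the ethoxy member. Boron is bound to C6 in the dimethoxyboryl member, and that boron carries two oxygens. The methoxymethyl member has an oxygen as well, but a methylene carbon stands between it and C6. That gives three kinds of attachment across four members.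

Two questions are open. How high is each barrier? And which quantity moves with it: the reaction energy, the progress of the new bonds, a length, a charge? I take them one at a time.

Energies now. The setting, unless another is named: electronic energy, ωB97M-V/def2-TZVP//B3LYP-D3(BJ)/def2-SVP, the gas phase, with a barrier measured from the separated molecules.

I begin with the member I drew. The calculation gives a barrier for the cyclopropyl member of 13.7 kcal/mol in electronic energy above the separated molecules at ωB97M-V/def2-TZVP//B3LYP-D3(BJ)/def2-SVP in the gas phase. Next I set two of the groups with oxygen in them side by side. The barrier in electronic energy above the separated molecules at ωB97M-V/def2-TZVP//B3LYP-D3(BJ)/def2-SVP in the gas phase for the methoxymethyl member, 12.7 kcal/mol, is lower than that for the ethoxy member, 14.1 kcal/mol. Then boron. The lowest barrier in electronic energy above the separated molecules at ωB97M-V/def2-TZVP//B3LYP-D3(BJ)/def2-SVP in the gas phase in the series is 10.3 kcal/mol, for the dimethoxyboryl member. The series as a whole covers a range of 3.8 kcal/mol between the lowest and the highest value of the barrier in electronic energy above the separated molecules at ωB97M-V/def2-TZVP//B3LYP-D3(BJ)/def2-SVP in the gas phase in the series.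

Is the reaction energy the quantity I am after? I put it beside those barriers. In the calculation, in rising order of the reaction energy in electronic energy between the separate, relaxed molecules of the two sides at ωB97M-V/def2-TZVP//B3LYP-D3(BJ)/def2-SVP in the gas phase: the ethoxy member, -91.9 kcal/mol, and the methoxymethyl member, -91.3 kcal/mol, about the same; the cyclopropyl member, -89.7 kcal/mol; the dimethoxyboryl member, -87.2 kcal/mol.

On to the bonds, and I fix two terms for that. By bond order is meant the Wiberg bond order in the IAO basis, by charge the IAO charge, at B3LYP-D3(BJ)/def2-SVP.

How far have C5-C6 and O1-C3 come at the transition state? The transition state is early in all four members. I take the methoxymethyl member: C5-C6 stands at 21% of its change in bond order at the transition state of the methoxymethyl member, and O1-C3 stands at 16% of its change in bond order. At the transition state of the methoxymethyl member, C5-C6 and O1-C3 are about equally far along. Turning to the boron group, C5-C6 stands at 20% of its change in bond order at the transition state of the dimethoxyboryl member, and O1-C3 stands at 18% of its change in bond order.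

A length is next. I pick C5-C6, the new bond on the atom that bears the group. From the optimised transition states, in rising order of the length of C5-C6 at the transition state: the ethoxy member, 2.17 Å; the cyclopropyl member, 2.23 Å, and the methoxymethyl member, 2.24 Å, and the dimethoxyboryl member, 2.26 Å, about the same.

That leaves the charges on the two carbons of the triple bond. I start with the computed charge on C6. In rising order of the charge on C6 at the transition state: the dimethoxyboryl member, -0.17 e; the methoxymethyl member, -0.07 e; the cyclopropyl member, -0.04 e; the ethoxy member, 0.14 e. Does the charge on C6 go along with the barrier here?

Among the four members, in every pair that differs in both, the lower barrier in electronic energy above the separated molecules at ωB97M-V/def2-TZVP//B3LYP-D3(BJ)/def2-SVP in the gas phase goes with the more negative charge on C6 at the transition state.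

Next comes C3, the carbon that carries the hydrogen and takes the new bond to O1. In rising order of the charge on C3 at the transition state: the ethoxy member, -0.29 e; the cyclopropyl member, -0.19 e, and the methoxymethyl member, -0.18 e, about the same; the dimethoxyboryl member, -0.14 e. Does the charge on C3 go along with the barrier here?

Among the four members, in every pair that differs in both, the lower barrier in electronic energy above the separated molecules at ωB97M-V/def2-TZVP//B3LYP-D3(BJ)/def2-SVP in the gas phase goes with the less negative charge on C3 at the transition state.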